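`C[O:3][C:8](C)(C)[C:9](C)(N)[C:2]#N`

Draw the molecule and look at two neighbouring carbons, both fully substituted. C9 carries a methyl group, an amino group and a cyano group, and C2 is the carbon of that cyano group. C8 next door carries two methyl groups and a methoxy group, whose oxygen is O3. Neither C8 nor C9 has a hydrogen on it. The step as drawn is `C[O:3][C:8](C)(C)[C:9](C)(N)[C:2]#N>>C[C:9](N)=[C:8](C)C.C[O:3][C:2]#N`. Two molecules come out of it: `C[C:8](C)=[C:9](C)N`, which keeps the amino group and both sets of methyl groups, and `C[O:3][C:2]#N`, in which the methoxy oxygen now sits on the cyano carbon. Read off the drawing, the cyano group leaves C9 for O3. O3-C2 forms, C9-C2 breaks and C8-O3 breaks, while C8-C9 rises to a double bond. C8, O3, C2 and C9 are the reacting atoms, and at the transition state they form a ring of four atoms.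

From these structures the forecaster reasoned that handing a linear cyano carbon across a tight four-atom ring would be costly. It expected the lone pair on the amino nitrogen to push the cyano group off C9 from the outset. That push should stretch C9-C2 first and furthest. The forecaster thought that loss of the methoxy oxygen from C8 would pay only once the C8-C9 double bond was developing and the departing cyano carbon was in position. C8-O3 and O3-C2 should therefore lag behind and change largely past the saddle point. The forecaster pictured a path in two stages through a single transition state, with the cyano group departing in the opening stage and the oxygen swinging from C8 onto C2 in the closing one. With the work spread out in this way, the transition state should sit midway along the path. The forecaster reasoned that help from the amino group would pay back part of the cost of the four-atom ring, and it guessed a barrier on those terms.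

Now to the calculation. What follows is electronic energy at B3LYP-D3(BJ)/def2-SVP in the gas phase wherever nothing else is named, with each barrier counted from the minimum at the reactant end of the path. Throughout, bond orders are Wiberg bond orders in the IAO basis. Three distances carry the story: the one from the oxygen to the cyano carbon, and the two bonds that must go. At 2% of the stretch of the path in which the bonds change the electronic energy at B3LYP-D3(BJ)/def2-SVP in the gas phase is 26.7 kcal/mol above the minimum at the reactant end of the path, with O3-C2 at 2.04 Å (bond order 0.11), C9-C2 at 1.49 Å (0.97), C8-O3 at 1.49 Å (0.88).

How far along the stretch of bond change does the highest point come? The transition state comes at 48% of the stretch of the path in which the bonds change. The blind forecast that the transition state would be central holds: judged by how far the bond changes have come, the transition state is central. What do the same three bonds look like at that point? At 48% of the stretch of the path in which the bonds change the electronic energy at B3LYP-D3(BJ)/def2-SVP in the gas phase is 65.2 kcal/mol above the minimum at the reactant end of the path, with O3-C2 at 1.51 Å (bond order 0.72), C9-C2 at 1.61 Å (0.77), C8-O3 at 2.00 Å (0.36).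

How much does a chemist have to pay to get over this point? The climb comes out as a 65.2 kcal/mol barrier in electronic energy above the minimum at the reactant end of the path at B3LYP-D3(BJ)/def2-SVP in the gas phase. Beside it stands a 72.8 kcal/mol barrier in electronic energy above the minimum at the reactant end of the path at ωB97M-V/def2-TZVP//B3LYP-D3(BJ)/def2-SVP in the gas phase. On the height, the blind forecast of 52.0 kcal/mol for the barrier in electronic energy above the minimum at the reactant end of the path at B3LYP-D3(BJ)/def2-SVP in the gas phase came out 13.2 kcal/mol too low.

Do the bonds change together or one after the other? A good way to read that is to ask where each bond reaches its midpoint. O3-C2 is half changed at 41% of the stretch of the path in which the bonds change. C8-O3 is half changed at 42% of that stretch. C9-C2 is half changed at 68% of that stretch. Along the path O3-C2 and C8-O3 change together. Along the path O3-C2 changes before C9-C2. Turning to the sequence, the blind forecast that C9-C2 would change before C8-O3 along the path does not hold: along the path C9-C2 lags behind C8-O3. The forecast that the path would run in two stages does not hold: along the path the bonds change in one stage.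

What remains of the two breaking bonds at the far end of the stretch? At 99% of the stretch of the path in which the bonds change the electronic energy at B3LYP-D3(BJ)/def2-SVP in the gas phase is 36.7 kcal/mol above the minimum at the reactant end of the path, with O3-C2 at 1.30 Å (bond order 1.13), C9-C2 at 2.34 Å (0.08), C8-O3 at 2.43 Å (0.01). At 99% of that stretch the path is not yet at its end: the energy there lies 19.5 kcal/mol above the minimum at the product end of the path. The step has a reaction energy in electronic energy between the minima at the two ends of the path at B3LYP-D3(BJ)/def2-SVP in the gas phase that comes to 17.2 kcal/mol.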